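The bonds to be made in `CC[N+:4](=[CH2:9])[O-:7].C/[CH:5]=[N:6]/C>>CC[N:4]1[CH2:9][C@@H:5](C)[N:6](C)[O:7]1` are C9-C5 and O7-N6. As drawn, from left to right, this step is a 1,3-dipolar cycloaddition of a nitrone to an imine. This way round is one of two ways in which these two partners could add; calculation alone does not settle which way such partners take in an experiment. The nitrone `[CH2:9]=[N+:4]([O-:7])CC` carries an ethyl group on N4, which has a formal positive charge, a double bond to the methylene carbon C9 and a single bond to O7, the atom with the formal negative charge. The imine `C/[CH:5]=[N:6]/C` has a double bond between C5 and N6; C5 bears a methyl group and one hydrogen, and N6 bears a methyl group. Nothing is broken outright: C9-N4 drops to a single bond, and C5-N6 drops to a single bond. The product has a new ring in which N4 is neutral, O7 bears the two nitrogens N4 and N6, C9 bears N4 and C5, and C5 is a stereocentre of the one configuration drawn. At the saddle point the reacting atoms form a ring of five atoms, and the transition state is exo. One level throughout, B3LYP-D3(BJ)/def2-SVP, geometries and harmonic frequencies included; 298.15 K, ideal gases at 1 atm each; in this class two molecules meet at the saddle point; each barrier is taken from the separated molecules. From electronic to Gibbs free energy a barrier adds three changes: zero-point energy, thermal enthalpy, and entropy times minus the temperature. This step's barrier is 22.0 kcal/mol in electronic energy and 36.2 kcal/mol in free energy: a correction of +14.2 kcal/mol. Two molecules become one unit at the saddle point, so free motion turns into vibration: the entropy term alone comes to +13.4 kcal/mol. Four in five of 65 counted steps of the class show a correction from +14.4 kcal/mol to +15.8 kcal/mol, median +15.0 kcal/mol; this step's correction lies under that range. Adding 15.0 kcal/mol to the electronic barrier of each of these steps gave the one in free energy to within 0.8 kcal/mol in at least four cases in five: the margin to keep. 22.0 kcal/mol plus 15.0 kcal/mol makes 37.0 kcal/mol; computed: 36.2 kcal/mol; the gap, 0.8 kcal/mol, lies inside the margin; the margin is the longer of that range's two sides from the median, so a step beyond the end nearer the median can still lie inside it.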